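I start with what is drawn: `O=[C:9]=[CH2:8].c1csc([C:4]#[CH:2])c1>>O=[C:9]1[CH2:8][CH:2]=[C:4]1c1cccs1`. C4 carries the thiophene ring. C2 carries one hydrogen and nothing else. C9 carries the oxygen, and C8 is a methylene end. So each reacting atom has its own neighbour, and I keep them apart by label.

The step drawn here, read from left to right, is a [2+2] cycloaddition of a ketene with an alkyne to a cyclobutenone.

I count the changes next. Two bonds form: C8-C2 and C9-C4. As drawn, C8-C9 drops to a single bond, and C4-C2 goes from a triple bond to a double bond. The thiophene ring stays on C4, and C9 keeps its oxygen.

Before any number, I set down what a blind forecaster expected. The forecaster reasoned that C9 would be the electrophilic site because the carbonyl oxygen would pull electron density from it. The forecaster expected the alkyne's pi electrons to attack C9, so C9-C4 should develop before C8-C2. The forecaster thought the ketene would have to twist before C8 could reach C2. The forecaster judged that the transition state would be central overall. The forecaster pictured one continuous stage with no intermediate on the way. The forecaster expected alkynes to be poorer partners than alkenes because the linear triple bond would have to bend.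

I fix those points and turn to the calculation. What follows is electronic energy at B3LYP-D3(BJ)/def2-SVP in the gas phase wherever nothing else is named, with each barrier counted from the complex of the two partners. By bond order is meant the Wiberg bond order in the IAO basis, by charge the IAO charge.

My eye goes to C8-C2 and C9-C4. At 40% of the stretch of the path in which the bonds change the electronic energy at B3LYP-D3(BJ)/def2-SVP in the gas phase is 30.1 kcal/mol above the complex of the two partners, with C8-C2 at 2.47 Å (bond order 0.29), C9-C4 at 1.74 Å (0.57).

Where does the transition state lie? The transition state lies at 40% of the stretch of the path in which the bonds change. The blind forecast that the transition state would be central holds: the two forming bonds have made 43% of their change in bond order at the transition state, on average: by that measure (under 40% early, over 60% late) it is central; where it lies on the way, in per cent of the stretch, is another measure.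

Which of the two bonds moves first? The blind forecast that C9-C4 would change before C8-C2 along the path holds: along the path C8-C2 lags behind C9-C4. C9-C4 is half changed at 36% of the stretch of the path in which the bonds change, and C8-C2 is half changed at 53% of that stretch.

And how many stages does the path have? The blind forecast that the path would run in one stage holds: the path has a single stage.

Now I need the height of the climb. It comes out as a barrier in electronic energy above the complex of the two partners at ωB97M-V/def2-TZVP//B3LYP-D3(BJ)/def2-SVP in the gas phase that comes to 34.7 kcal/mol. The path's own profile carries a barrier in electronic energy above the complex of the two partners at B3LYP-D3(BJ)/def2-SVP in the gas phase that comes to 30.1 kcal/mol. The blind forecast of 27.0 kcal/mol for the barrier in electronic energy above the complex of the two partners at B3LYP-D3(BJ)/def2-SVP in the gas phase lies 3.1 kcal/mol under the calculated value.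

I go on along the path and stay with C8-C2 and C9-C4. At 98% of the stretch of the path in which the bonds change the electronic energy at B3LYP-D3(BJ)/def2-SVP in the gas phase is 14.4 kcal/mol below the complex of the two partners, with C8-C2 at 1.68 Å (bond order 0.94), C9-C4 at 1.50 Å (0.96).

At 98% of that stretch the path is not yet at its end: the energy there lies 24.7 kcal/mol above the minimum at the product end of the path. The calculation gives a reaction energy of -39.1 kcal/mol in electronic energy between the minima at the two ends of the path at B3LYP-D3(BJ)/def2-SVP in the gas phase.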